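Here is the molecule you asked about, with your question of how its acetyl group gets round: `C[C:6]([N:1]([CH2:3][c:7]1cc(Cl)c(-c2ccc(N3CCOc4ncnc(N)c4C3=O)cc2)c[cH:2]1)[CH3:4])=[O:5]`. Let us walk it from the far end. There we find a pyrimidine ring carrying an amino group, fused to a seven-membered ring that holds an ether oxygen and a lactam carbonyl. The lactam nitrogen carries a benzene ring, and a single bond joins that ring to a second benzene ring with a chlorine atom beside the joint. Across this second ring from the joint stands C7, with C2 as one of its ring neighbours. C7 carries the methylene C3, and C3 leads to N1. N1 also holds the methyl C4 and the acetyl carbon C6, and C6 holds O5 and a methyl group. We have reached the moving part, C6-N1, with O5 and a methyl group on one end and C3 and C4 on the other.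

No bond forms or breaks: this is a rotation around the bond from carbon to nitrogen of a tertiary amide.

The drawing leaves several questions open. Which group faces O5 at each end of the motion? Where do C3 and C4 go on the way? Does C6-N1 stretch, and does N1 pucker? Does the benzene arm on C3 stay still? How high does the barrier lie?

Behind both geometries and energies stands OrbMol v2, a neural network potential.

The side of O5 is held by C3 in the form it leaves and by C4 in the form it reaches. The dihedral angle O5-C6-N1-C4 reads 66° in the transition structure, against about 175° in the form it leaves and about -5° in the form it reaches. In the form it leaves the torsion O5-C6-N1-C3 is about 0°, at the saddle point -63°, in the form it reaches about -175°. At the saddle point C3 and C4 straddle the carbonyl plane and lean toward O5. C6-N1 reads 1.44 Å at the saddle, against 1.36 Å in the form it leaves and 1.37 Å in the form it reaches. C6-O5 moves from 1.22 Å in the form it leaves to 1.20 Å at the saddle point and to 1.22 Å in the form it reaches. The angle sum at N1 moves from 360° through about 340° in the transition structure to 359°.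

OrbMol v2 aims to copy ωB97M-V with def2-TZVPD.

A turn about C3-C7 comes with the motion: the dihedral angle N1-C3-C7-C2 moves from about 120° in the form it leaves to 90° at the saddle point and to about 160° in the form it reaches.

That leaves the energy question.

Barriers start from the first minimum, as gas-phase electronic energy.

The path crosses a saddle point 18.4 kcal/mol above the start.

The path began from a single starting conformer.

The end lies at 0.4 kcal/mol against the start, which counts as level.

Only one of the two paths over the top was calculated.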